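Here is the step, as drawn: `c1coc([C:8]([O:7][CH2:4][C:3]#[CH:2])=[CH2:5])n1>>c1coc([C:8](=[O:7])[CH2:5][CH:2]=[C:3]=[CH2:4])n1`.

The forecaster thought of a cyclic shift across six atoms. As drawn, from left to right, this step is a propargyl Claisen-type [3,3]-sigmatropic rearrangement to an allene.

I read the drawing before anything else. O7 sits between C8 and C4. C8 carries the oxazole ring and is double-bonded to C5. C4 is a methylene group joined to C3. C3 is triple-bonded to C2, the alkyne end. So C5 and C2 are the two ends of the chain, and they are the atoms that must meet.

I go through the changes one at a time. C5-C2 forms. O7-C4 breaks. C8-O7 rises to a double bond. C5-C8 drops to a single bond. C4-C3 gains double-bond character. C3-C2 goes from a triple bond to a double bond. The right-hand side is a ketone on the oxazole ring, with an allene at the far end of the chain.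

Now the forecast, made from these structures alone. The forecaster reasoned that the oxazole ring on C8 would withdraw electrons. It reasoned that this ring would stabilize negative character gathering on the oxygen side. The forecaster expected a barrier below that of a plain aliphatic case of this class. It also thought that the alkyne would make bond formation at C2 harder, and that this would keep the barrier from dropping further.

The lengths came next. The forecaster expected bond breaking to run ahead of bond making at an alkyne carbon. One would then expect a stretched carbon-oxygen bond and a long new carbon-carbon bond at the transition state. It concluded that the transition state would be central, with both partial bonds roughly midway between their two ends.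

Now I commit to the numbers. How high is the climb? I fix the convention. Unless something else is named, an energy here is an electronic energy at ωB97M-V/def2-TZVP on geometries from B3LYP-D3(BJ)/def2-SVP in the gas phase, and a barrier is counted from the minimum at the reactant end of the path.

The climb comes out as a barrier of 26.0 kcal/mol in electronic energy above the minimum at the reactant end of the path at ωB97M-V/def2-TZVP//B3LYP-D3(BJ)/def2-SVP in the gas phase. The blind forecast of 29.0 kcal/mol for the barrier in electronic energy above the minimum at the reactant end of the path at ωB97M-V/def2-TZVP//B3LYP-D3(BJ)/def2-SVP in the gas phase lies 3.0 kcal/mol over the calculated value.

The whole step carries a reaction energy of -26.2 kcal/mol in electronic energy between the minima at the two ends of the path at ωB97M-V/def2-TZVP//B3LYP-D3(BJ)/def2-SVP in the gas phase.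

On to geometry. The new bond is my first target. My yardstick is C5-C2 at 1.52 Å at the product end of the path. Next comes C5-C2 at 2.07 Å at the transition state. The forecast of 2.20 Å for C5-C2 is 0.13 Å longer than the calculated value and counts as a hit.

Then the breaking bond. I start from O7-C4 at 1.43 Å at the reactant end of the path, and the optimised structure has O7-C4 at 1.66 Å at the transition state. The forecast of 1.92 Å for O7-C4 is 0.26 Å longer than the calculated value.

Distances are settled, and I move to bond orders. Charges are IAO charges and bond orders are Wiberg bond orders in the IAO basis, at B3LYP-D3(BJ)/def2-SVP.

I take the two bonds that form and break. The saddle point carries a bond order of 0.41 for C5-C2 at the transition state and a bond order of 0.64 for O7-C4. Then I walk around the ring. I find a bond order of 1.25 for C8-O7 and a bond order of 1.28 for C4-C3. The remaining pair has a bond order of 1.43 for C5-C8 and a bond order of 2.41 for C3-C2.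

How far have the two main bonds come? C5-C2 stands at 41% of its change in bond order. O7-C4 stands at 32% of its change in bond order. By this measure bond making leads, so the forecast that bond breaking would run ahead does not hold. On average the two forming and breaking bonds stand at 36% of their change in bond order.

Is there any intermediate to look for? Along the path the bonds change in one stage.

One question remains, the look of the transition state. The blind forecast that the transition state would be central does not hold: this is an early transition state.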